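I start where the forecaster started. On seeing the structures, the forecaster thought of a cycloaddition in which both new bonds close in a single step. Let me set the scene before I follow that thought any further.

I read the drawn structures. Partner A is `N#Cc1cccc([C:3]#[N+:7][O-:2])c1`, which bears O2, C3 and N7, and partner B is `[CH2:6]=[C:9](C)F`, which bears C6 and C9. In `N#Cc1cccc([C:3]#[N+:7][O-:2])c1` the atoms C3, N7 and O2 stand in a row, with a formal positive charge on N7 and a formal negative charge on O2. C3 hangs on a benzene ring that also carries a cyano group. In `C[C:9](F)=[CH2:6]` the atom C9 carries a methyl group and a fluorine, and C6 is a plain methylene end. The product is `C[C@@:9]1(F)[C:3](c2cccc(C#N)c2)=[N:7][O:2][CH2:6]1`. C3-C9 forms. O2-C6 forms. As drawn, the result is a ring of five atoms: C9, C3, N7, O2, C6. That much I can commit to.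

Now the forecast. The forecaster reasoned that this way of joining the ends is the less natural one. It reasoned that the methylene end would normally go to the carbon of the three-atom unit. It expected a cost for sending the oxygen there and the carbon to the substituted end. The forecaster thought the cyano group on the ring would pull electron density away and keep the reaction facile. From these two pulls it guessed its barrier, counted from the complex of the two molecules.

On the lengths, the forecaster argued that the carbon-carbon bond should be the shorter of the two new bonds at the saddle point. It expected the carbon-oxygen bond to be the longer one. It thought the groups on the substituted carbon would push the carbon-carbon distance out somewhat.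

On the look of the saddle point, the forecaster pictured both bonds as only partly made and the alkene only partly pyramidalised. It concluded that the saddle point should lie midway along the path.

That is the forecast. Now I go through the calculation, item by item.

Geometry comes before energy. The reacting atoms form a ring of five atoms at the saddle point. The optimised structure has C3-C9 at 2.20 Å at the transition state. For this carbon-carbon distance, the forecast of 2.20 Å for C3-C9 was exactly right, which counts as a hit. Next I look at the oxygen end, and there I find O2-C6 at 2.25 Å. The forecast of 2.30 Å for O2-C6 was 0.05 Å too long, which counts as a hit. For scale, I note the finished ring, with C3-C9 at 1.52 Å at the product end of the path and O2-C6 at 1.44 Å.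

Is it a true saddle point? The vibrational analysis shows a single imaginary frequency of 464i cm-1. Good. I move on.

How far have the bonds come? I need a convention here: bond orders are Wiberg bond orders in the IAO basis and charges are IAO charges, at B3LYP-D3(BJ)/def2-SVP. With that fixed, C3-C9 stands at 32% of its change in bond order at the transition state, and O2-C6 stands at 28% of its change in bond order. As a single figure, the two forming bonds have made 30% of their change in bond order on average. Where on the path does that put the saddle point? The blind forecast that the transition state would be central does not hold: the saddle point is early.

What is left is the energy. One more convention: the level is ωB97M-V/def2-TZVP//B3LYP-D3(BJ)/def2-SVP in the gas phase and the energies are given in electronic energy, unless something else is named; a barrier is counted from the complex of the two partners. I begin with the cost of bending each molecule into shape. In the calculation, the 22.1 kcal/mol of electronic energy to distort partner A, the 8.3 kcal/mol of electronic energy to distort partner B and the electronic interaction energy of -17.3 kcal/mol between them add up to the barrier of 13.1 kcal/mol in electronic energy above the separated molecules at B3LYP-D3(BJ)/def2-SVP in the gas phase. The end of the path is next, and it comes out as a reaction energy of -41.9 kcal/mol in electronic energy between the minima at the two ends of the path at ωB97M-V/def2-TZVP//B3LYP-D3(BJ)/def2-SVP in the gas phase. Then the climb itself, for which the calculation gives a barrier of 24.1 kcal/mol in electronic energy above the complex of the two partners at ωB97M-V/def2-TZVP//B3LYP-D3(BJ)/def2-SVP in the gas phase. As to that height, the blind forecast of 15.0 kcal/mol for the barrier in electronic energy above the complex of the two partners at ωB97M-V/def2-TZVP//B3LYP-D3(BJ)/def2-SVP in the gas phase was 9.1 kcal/mol too low.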